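Which groups sit on the reacting atoms? The reaction is `COC(=O)[N:4]=[N+:5]=[N-:8].N#CC[CH:9]=[CH2:2]>>COC(=O)[N:4]1[N:5]=[N:8][CH2:2][C@@H:9]1CC#N`. N4 is the azide nitrogen that carries the ester group, N5 is the middle azide nitrogen, and N8 is the bare terminal one. On the alkene, C9 carries the cyanomethyl group, while C2 is the unsubstituted methylene end.

What kind of step is this? The step drawn here, read from left to right, is a 1,3-dipolar cycloaddition of an azide to an alkene.

Which bonds change? N4-C9 forms and N8-C2 forms. N4-N5 drops to a single bond, and C9-C2 drops to a single bond. The product carries a ring of five atoms: N4, N5, N8, C2 and C9.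

How high would the climb be, judging from the structures alone? The forecaster reasoned that the cyano group sat one saturated carbon away from the double bond and that the alkene would behave like a plain terminal olefin. The forecaster expected the ester group to pull down the azide's empty orbital, so that the alkene's filled pi orbital should donate into it. The forecaster argued that the addition would still be sluggish, because the azide would have to bend and the alkene would have to pyramidalize.

Which way should the energy go overall? The forecaster reasoned that two sigma bonds would replace one pi bond and one weak nitrogen-nitrogen pi component. It expected a clearly downhill reaction, though no dramatic one, for a ring so rich in nitrogen.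

How high is the barrier in the calculation? Here the level is ωB97M-V/def2-TZVP//B3LYP-D3(BJ)/def2-SVP in the gas phase, energies are told in electronic energy and a barrier is measured from the separated molecules, save where something else is named. The saddle point has a 19.1 kcal/mol barrier at ωB97M-V/def2-TZVP//B3LYP-D3(BJ)/def2-SVP in the gas phase, in electronic energy, above the separated molecules. The blind forecast of 21.0 kcal/mol for the barrier in electronic energy above the separated molecules at ωB97M-V/def2-TZVP//B3LYP-D3(BJ)/def2-SVP in the gas phase lies 1.9 kcal/mol over the calculated value and counts as a hit.

What does the choice of level do to this number? Level after level on the same structures (the saddle point and the minima on both sides, from B3LYP-D3(BJ)/def2-SVP), the barrier in electronic energy above the separated molecules in the gas phase reads 11.7 kcal/mol at B3LYP-D3(BJ)/def2-SVP, 16.0 kcal/mol at B3LYP-D3(BJ)/def2-TZVP, 18.1 kcal/mol at M06-2X/6-311+G(d,p), 15.8 kcal/mol at M06-2X/6-31G(d) and 19.1 kcal/mol at ωB97M-V/def2-TZVP. Against the level of the geometry, going from B3LYP-D3(BJ)/def2-SVP to B3LYP-D3(BJ)/def2-TZVP//B3LYP-D3(BJ)/def2-SVP, in electronic energy in the gas phase, raises the barrier, counted from the separated molecules, by 4.3 kcal/mol. With the other functional, going from B3LYP-D3(BJ)/def2-SVP to M06-2X/6-311+G(d,p)//B3LYP-D3(BJ)/def2-SVP, in electronic energy in the gas phase, raises the barrier, counted from the separated molecules, by 6.4 kcal/mol. Going from B3LYP-D3(BJ)/def2-SVP to M06-2X/6-31G(d)//B3LYP-D3(BJ)/def2-SVP, in electronic energy in the gas phase, raises the barrier, counted from the separated molecules, by 4.1 kcal/mol.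

Where does the step lead? The step has a -32.0 kcal/mol reaction energy at ωB97M-V/def2-TZVP//B3LYP-D3(BJ)/def2-SVP in the gas phase, in electronic energy, between the separate, relaxed molecules of the two sides. The blind forecast of -25.0 kcal/mol for the reaction energy in electronic energy between the separate, relaxed molecules of the two sides at ωB97M-V/def2-TZVP//B3LYP-D3(BJ)/def2-SVP in the gas phase lies 7.0 kcal/mol over the calculated value. The calculation also yields a -26.4 kcal/mol reaction energy at ωB97M-V/def2-TZVP//B3LYP-D3(BJ)/def2-SVP in the gas phase, in electronic energy, between the minima at the two ends of the path. Beside it stands a -22.5 kcal/mol reaction energy at B3LYP-D3(BJ)/def2-SVP in the gas phase, in electronic energy, between the minima at the two ends of the path.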